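Ethyl member: `CCC/[C:6]([CH2:3]CC)=[O+:7]/[O-:5]>>CCC/[C:6](=[CH:3]/CC)[O:7][OH:5]`. Cyano member: `N#CC/[C:6]([CH2:3]C#N)=[O+:7]/[O-:5]>>N#CC/[C:6](=[CH:3]/C#N)[O:7][OH:5]`. As drawn, from left to right, either reaction is a 1,4-shift of a hydrogen from the syn alkyl group of a carbonyl oxide to its end oxygen.

Same in both: C6 is the carbonyl oxide carbon, double-bonded to O7, and O7 carries O5, with the plus charge drawn on O7 and the minus charge on O5. C3 is the carbon next to C6 on one of its chains, and it holds H3. Bond changes, for both reactions: H3-O5 forms, H3-C3 breaks, C3-C6 rises to a double bond and C6-O7 drops to a single bond. What differs is the group on C3: ethyl in the ethyl member, cyano in the cyano member. That group sits directly on a reacting atom, the carbon that gives up H3. Worth noting: the second chain on C6 is built like the first, propyl in the ethyl member and cyanomethyl in the cyano member, and its end group lies further off. Each product is an alkene between C3 and C6, with a hydroperoxide group on C6: O7, then O5, then H3.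

Every barrier below is an electronic energy in the gas phase; either member's barrier starts from the reactant at its lowest located minimum; each structure is the one optimised at B3LYP-D3(BJ)/def2-SVP, whatever the level of its energy; which barrier is the lower is said only for gaps over 1.0 kcal/mol. The ethyl member comes to a barrier of 18.4 kcal/mol at B3LYP-D3(BJ)/def2-SVP, the cyano member to one of 16.6 kcal/mol: the cyano member has the lower one, by 1.8 kcal/mol. At B3LYP-D3(BJ)/def2-TZVP one finds a barrier of 20.2 kcal/mol for the ethyl member and of 17.9 kcal/mol for the cyano member, a gap of 2.3 kcal/mol with the cyano member as the lower. From B3LYP-D3(BJ)/def2-SVP to B3LYP-D3(BJ)/def2-TZVP the ethyl member's barrier moves by +1.8 kcal/mol and the cyano member's by +1.3 kcal/mol: the gap (the cyano member's barrier less the ethyl member's) goes from -1.8 kcal/mol to -2.3 kcal/mol and so moves by 0.5 kcal/mol. With 82 pairs of 38 reactions of this class counted, the same change of level moves a barrier by 1.4 kcal/mol in the median and a pair's gap by 0.4 kcal/mol, sizes without sign; eight of ten gaps move by 0.9 kcal/mol or less; the order that is called at B3LYP-D3(BJ)/def2-SVP, in 54 pairs, stands at B3LYP-D3(BJ)/def2-TZVP in 51, is turned round in none and is too close to call in 3; this pair is one of those counted. If a further pair of this class is in question, the gap at B3LYP-D3(BJ)/def2-TZVP is estimated as the gap at B3LYP-D3(BJ)/def2-SVP, plus or minus 0.9 kcal/mol in eight cases of ten; a barrier by itself moves by 1.4 kcal/mol in the median, at least twice as far as a gap (0.4 kcal/mol); these numbers leave aside how near either level comes to the truth. For this pair the gap's move is 0.5 kcal/mol: within the 0.9 kcal/mol of eight in ten; the pair's order holds: the cyano member has the lower barrier at B3LYP-D3(BJ)/def2-SVP and at B3LYP-D3(BJ)/def2-TZVP.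

How often such an estimate holds was counted on some computed cases of the class; for further cases it may hold less often.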